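In `[H]/[N:5]=[C:9](\N)[C:7](C)=[C:3](N)N`, C3 carries two amino groups, C9 carries one amino group and is doubly bonded to the imine nitrogen N5, and C7, which lies between C3 and C9, carries a methyl group. The second reactant is `[H][H]`. The four atoms C3, C7, C9 and N5 form a chain, and one hydrogen atom of the reactant goes to each of its ends. C3-Ha forms, N5-Hb forms, and Ha-Hb breaks. Along the chain, C3-C7 drops to a single bond, C9-N5 drops to a single bond, and C9-C7 rises to a double bond. The product is `C[C:7](=[C:9](N)[NH2:5])[CH:3](N)N`, which has a hydrogen atom on C3 and two hydrogen atoms on N5. At the saddle point, the reacting atoms C3, C7, C9, N5, Hb and Ha form a ring of six atoms.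

The saddle point and the minima on both sides were optimised at B3LYP-D3(BJ)/def2-SVP in the gas phase, and each other level used here is a single point on those structures. How high is the barrier at the level of the optimisation? What do B3LYP/def2-SVP and ωB97M-V/def2-TZVP give for this saddle point, and how far does each lie from the first value?

For the numbers that follow, energies are given in electronic energy at B3LYP-D3(BJ)/def2-SVP in the gas phase, unless something else is named, and a barrier is counted from the separated molecules. The calculation at the level of the optimisation arrives at a barrier in electronic energy above the separated molecules at B3LYP-D3(BJ)/def2-SVP in the gas phase that comes to 35.2 kcal/mol. The single point with the basis set unchanged yields a barrier in electronic energy above the separated molecules at B3LYP/def2-SVP//B3LYP-D3(BJ)/def2-SVP in the gas phase that comes to 38.3 kcal/mol. The remaining single point, with a functional and a basis set of its own, gives a barrier in electronic energy above the separated molecules at ωB97M-V/def2-TZVP//B3LYP-D3(BJ)/def2-SVP in the gas phase that comes to 38.9 kcal/mol.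

Next comes the distance of each single point from the level of the optimisation, in the same order. For the first single point, going from B3LYP-D3(BJ)/def2-SVP to B3LYP/def2-SVP//B3LYP-D3(BJ)/def2-SVP, in electronic energy in the gas phase, raises the barrier, counted from the separated molecules, by 3.2 kcal/mol. For the second, going from B3LYP-D3(BJ)/def2-SVP to ωB97M-V/def2-TZVP//B3LYP-D3(BJ)/def2-SVP, in electronic energy in the gas phase, raises the barrier, counted from the separated molecules, by 3.8 kcal/mol.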